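`N#[C:9][C:8](=[O:3])[CH:6]=O`

Notes for later. Reading the drawing: C8 is a ketone carbon carrying O3, with a cyano group on one side and a formyl group on the other: `N#[C:9][C:8](=[O:3])[CH:6]=O>>[O+:3]#[C-:8].N#[C:9][CH:6]=O`. A carbon-carbon bond forms, two carbon-carbon bonds break and a carbon-oxygen double bond becomes a triple bond: this pattern the step shares with the other members of its class, steps that start from one molecule, all from two public data sets, all recomputed at one level. Of a structure only the changing bonds, and which of them have an atom in common, decide on membership; 10 non-hydrogen atoms is the largest member's size.

The reactant `N#[C:9][C:8](=[O:3])[CH:6]=O` is an open chain of three carbons, C9, C8 and C6, and each of the two end carbons carries a multiple bond to a heteroatom of its own. C9 is the cyano carbon, triple-bonded to its nitrogen and single-bonded to C8. C8 in the middle has a double bond to O3 and single bonds to C9 and C6, and that is all it bears. C6 is the aldehyde carbon: it holds the one hydrogen of the molecule and a doubly bonded oxygen, and its third neighbour is C8. The atom that leaves the chain is C8, taking O3 with it. C6-C8 breaks, C8-C9 breaks, and C6-C9 forms. At the saddle point C6, C8 and C9 form a three-membered ring, with O3 outside it. One molecule gives two. In carbon monoxide, `[C-:8]#[O+:3]`, C8 bears O3 alone, through a triple bond, with a formal negative charge on C8 and a formal positive charge on O3. In `N#[C:9][CH:6]=O`, the new bond joins the aldehyde carbon C6 directly to the cyano carbon C9.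

B3LYP-D3(BJ)/def2-SVP for energies, geometries and harmonic frequencies alike, an ideal gas at 298.15 K and 1 atm; in this class one molecule passes through the saddle point, and barriers count from the minimum at the reactant end of the path. To reach a free energy of activation the electronic barrier is corrected for zero-point energy, for thermal enthalpy and, through minus the temperature times its change, for entropy. This step's barrier goes from 56.1 kcal/mol in electronic energy to 53.7 kcal/mol in free energy: by -2.4 kcal/mol. -0.5 kcal/mol is the entropy term by itself: translation and nearly all rotation of the single molecule carry through to the saddle point unchanged. Among 36 steps of this class the correction runs from -4.4 kcal/mol to -2.2 kcal/mol in four cases of five, with -3.1 kcal/mol as its median; the step told here lies inside that range. An estimate for a further step of the class: its electronic barrier with 3.1 kcal/mol taken off, give or take 1.3 kcal/mol; at least four counted steps in five bear that out. Here: 56.1 kcal/mol less 3.1 kcal/mol leaves 53.0 kcal/mol, against 53.7 kcal/mol computed: 0.7 kcal/mol apart, inside the margin.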